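Let us put the step on the board: `[H]/N=[CH:7]\[NH2:4].N=[C:6]=[O:3]>>[H]/N=[C:6](\[O:3]/[CH:7]=N\[H])[NH2:4]`. The forecaster pictured a four-centre rearrangement with the amino nitrogen N4 adding to the central carbon C6 and the oxygen O3 closing onto the carbon C7.

Before we follow that reasoning, let us read the drawing ourselves. Partner A is `N=[C:6]=[O:3]`, which bears O3 and C6, and partner B is `[H]/N=[CH:7]\[NH2:4]`, which bears N4 and C7. On the left, C6 carries O3 and a second nitrogen, each through a double bond, and C7 carries N4 and a doubly bonded nitrogen of its own. On the right, C6 bears N4, O3 and its original nitrogen, and C7 keeps its doubly bonded nitrogen and is joined to O3. Two bonds form, N4-C6 and C7-O3, and one breaks, N4-C7, while C6-O3 drops to a single bond. The reacting atoms make a ring of four, N4, C6, O3 and C7, with two atoms from each partner. The two outer nitrogens stand outside that ring.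

Now back to the forecast. The forecaster judged the addition of N4 to C6 to be the easy part. It reasoned that the lone pair on N4 would find C6 strongly electrophilic between its nitrogen and its oxygen. The forecaster expected N4-C6 to be the most advanced contact at the transition state and already short. The forecaster judged the other two events to be the hard part. It argued that N4-C7 would resist cleavage with its partial double-bond character. It reasoned that O3 would be a relatively weak nucleophile and C7 a carbon of low electrophilicity. The forecaster expected C7-O3 to stay long at the transition state with N4-C7 stretched but unbroken. The forecaster reasoned that a four-membered cyclic arrangement would suffer from poor orbital overlap. The barrier should therefore stand well above that of a simple addition. The forecaster inferred from one bond nearly made, one partly made and one partly gone that the transition state would sit near the midpoint of the change.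

Now we turn to the calculation and take the saddle point bond by bond. The path runs in one stage. We begin with the new bond at N4, and the optimised structure has N4-C6 measuring 1.49 Å at the transition state. The forecast of 1.58 Å for N4-C6 is 0.09 Å longer than the calculated value and counts as a hit. The new bond at O3 comes next, with C7-O3 measuring 1.85 Å. The forecast of 1.90 Å for C7-O3 is 0.05 Å longer than the calculated value and counts as a hit. We write the finished bonds beside them on the board: the calculation has N4-C6 measuring 1.38 Å at the product end of the path and C7-O3 measuring 1.37 Å. For the bond that breaks, the path has N4-C7 measuring 1.37 Å at the reactant end of the path and N4-C7 measuring 1.78 Å at the transition state.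

Distances are one measure, and we want a second one for the bonds themselves. Bond orders are Wiberg bond orders in the IAO basis and charges are IAO charges, at B3LYP-D3(BJ)/def2-SVP. The saddle point then has N4-C6 with a bond order of 0.86 at the transition state, C7-O3 with a bond order of 0.41 and N4-C7 with a bond order of 0.56. The link between the two atoms of partner A inside the ring stands at C6-O3 with a bond order of 1.27. How far has each bond come? N4-C6 has covered 76% of the way to its product bond order, and C7-O3 has covered 41% of the way to its product bond order. For the breaking bond, N4-C7 has covered 54% of the way to its product bond order. On average the three forming and breaking bonds stand at 57% of their change in bond order. On the overall position of the saddle point, the blind forecast that the transition state would be central holds: this is a central transition state. Turning to sequence, along the path C7-O3 lags behind N4-C6, and along the path N4-C6 changes before N4-C7.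

We can also count charge on each partner. Partner B has given up 0.36 e of charge at the transition state, and partner A has taken up 0.36 e of charge at the transition state.

That leaves the energy, so we fix our convention on the board: energies are given in electronic energy at ωB97M-V/def2-TZVP//B3LYP-D3(BJ)/def2-SVP in the gas phase, unless something else is named, and a barrier is counted from the separated molecules. We split the climb into the distortion of each partner and the interaction between them. On distortion, the electronic distortion energy of partner A at B3LYP-D3(BJ)/def2-SVP in the gas phase, 52.9 kcal/mol, is larger than that of partner B, 48.7 kcal/mol. The 52.9 kcal/mol of electronic energy to distort partner A, the 48.7 kcal/mol of electronic energy to distort partner B and the electronic interaction energy of -56.8 kcal/mol between them add up to the barrier of 44.8 kcal/mol in electronic energy above the separated molecules at B3LYP-D3(BJ)/def2-SVP in the gas phase. What remains is the height of the barrier on each of our energy scales. Keeping the structures of the saddle point and of the minima on both sides as B3LYP-D3(BJ)/def2-SVP gave them, the barrier in electronic energy above the separated molecules in the gas phase is 44.8 kcal/mol at B3LYP-D3(BJ)/def2-SVP, 48.3 kcal/mol at M06-2X/def2-TZVP and 47.0 kcal/mol at ωB97M-V/def2-TZVP. The blind forecast of 38.0 kcal/mol for the barrier in electronic energy above the separated molecules at ωB97M-V/def2-TZVP//B3LYP-D3(BJ)/def2-SVP in the gas phase lies 9.0 kcal/mol under the calculated value.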